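`N#Cc1cccc([N:7]=[N+:4]=[N-:3])c1.FC(F)C[C:1]#[CH:9]`

Two bonds have to be made, N7-C1 and N3-C9, in `N#Cc1cccc([N:7]=[N+:4]=[N-:3])c1.FC(F)C[C:1]#[CH:9]>>N#Cc1cccc(-[n:7]2[n:4][n:3][cH:9][c:1]2CC(F)F)c1`. No bond is drawn as breaking. Reading the labels: N7 is the azide nitrogen on the benzene ring, which also carries the cyano group, and it has to bond to C1, the alkyne carbon with the difluoroethyl group. N3 is the end nitrogen of the azide, and its partner is C9, the alkyne carbon with the hydrogen. N4-N3 and C1-C9 both end up as bonds of the new ring. The product has a five-membered ring of three nitrogens and two carbons.

As drawn, from left to right, this step is a 1,3-dipolar cycloaddition of an azide to an alkyne.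

The saddle point and the minima on both sides were optimised at B3LYP-D3(BJ)/def2-SVP, and every other level here is a single point on those geometries. Open questions for later me: how high is the saddle point above the two starting molecules, and what number does each other level give on these same structures?

Here the level is B3LYP-D3(BJ)/def2-SVP in the gas phase, energies are told in electronic energy and a barrier is measured from the separated molecules, save where something else is named. For this step the calculation finds a 13.4 kcal/mol barrier at B3LYP-D3(BJ)/def2-SVP in the gas phase, in electronic energy, above the separated molecules. Swapping the basis set and keeping the functional gives an 11.7 kcal/mol barrier at B3LYP-D3(BJ)/6-31G(d)//B3LYP-D3(BJ)/def2-SVP in the gas phase, in electronic energy, above the separated molecules. Changing both functional and basis set gives a 17.4 kcal/mol barrier at PBE0-D3(BJ)/def2-TZVP//B3LYP-D3(BJ)/def2-SVP in the gas phase, in electronic energy, above the separated molecules. The remaining single point comes out at a 20.1 kcal/mol barrier at ωB97M-V/def2-TZVP//B3LYP-D3(BJ)/def2-SVP in the gas phase, in electronic energy, above the separated molecules.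

Now the reaction energies, in the same order of levels. Product against reactants, the step stands at a reaction energy of -71.1 kcal/mol at B3LYP-D3(BJ)/def2-SVP in the gas phase, in electronic energy, between the separate, relaxed molecules of the two sides. The swapped basis set gives a reaction energy of -73.7 kcal/mol at B3LYP-D3(BJ)/6-31G(d)//B3LYP-D3(BJ)/def2-SVP in the gas phase, in electronic energy, between the separate, relaxed molecules of the two sides. The next single point gives a reaction energy of -72.7 kcal/mol at PBE0-D3(BJ)/def2-TZVP//B3LYP-D3(BJ)/def2-SVP in the gas phase, in electronic energy, between the separate, relaxed molecules of the two sides. The remaining one gives a reaction energy of -70.3 kcal/mol at ωB97M-V/def2-TZVP//B3LYP-D3(BJ)/def2-SVP in the gas phase, in electronic energy, between the separate, relaxed molecules of the two sides.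

Next, the shifts of the barrier against the geometry's own level, same order again. With the swapped basis set, in electronic energy in the gas phase, the change from B3LYP-D3(BJ)/def2-SVP to B3LYP-D3(BJ)/6-31G(d)//B3LYP-D3(BJ)/def2-SVP lowers the barrier, counted from the separated molecules, by 1.7 kcal/mol. Moving on to the next single point, in electronic energy in the gas phase, the change from B3LYP-D3(BJ)/def2-SVP to PBE0-D3(BJ)/def2-TZVP//B3LYP-D3(BJ)/def2-SVP raises the barrier, counted from the separated molecules, by 4.0 kcal/mol. And for the remaining one, in electronic energy in the gas phase, the change from B3LYP-D3(BJ)/def2-SVP to ωB97M-V/def2-TZVP//B3LYP-D3(BJ)/def2-SVP raises the barrier, counted from the separated molecules, by 6.7 kcal/mol.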